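Looking at `C[O:3][C@:5](C)(N)[C@H:9](C)[OH:2]>>C[O:3][C@H:9](C)[C@:5](C)(N)[OH:2]`, how far does the barrier of this step move between two kinds of calculation, and what do I allow for on a next step of the same kind?

Start with the bonds: C5-O2 and C9-O3 form, while C5-O3 and C9-O2 break. In this step two carbon-oxygen bonds form and two carbon-oxygen bonds break; the steps of its class, steps that start from one molecule, taken from two public data sets and computed anew, all share this pattern of bonds between the same elements. Of a structure only the changing bonds, and which of them have an atom in common, decide on membership; 9 non-hydrogen atoms is the largest member's size.

Now read the reactant as drawn. It is a small open-chain molecule with no ring and no formal charge, and C5 and C9 are bonded to each other. C5 carries no hydrogen: its four neighbours are a methyl group, an amino group, O3 and C9, and nitrogen and oxygen therefore share that one carbon. O3 is the oxygen of a methoxy group. C9 has a methyl group, one hydrogen, C5 and O2 as its neighbours, and O2 is the oxygen of a hydroxyl group. Both C5 and C9 are drawn as stereocentres. At the saddle point the reacting atoms C5, O3, C9 and O2 form a ring of four atoms. What is new in the product is a hydroxyl group on C5, held by the new C5-O2 bond, and a methoxy group on C9, held by the new C9-O3 bond.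

Both barriers are electronic energies in the gas phase, counted from the minimum at the reactant end of the path, on geometries from B3LYP-D3(BJ)/def2-SVP. Between B3LYP-D3(BJ)/def2-SVP and ωB97M-V/def2-TZVP this step's barrier moves by +3.7 kcal/mol: from 68.7 kcal/mol to 72.4 kcal/mol. The class's own record, 127 steps computed alike: a median move of +3.4 kcal/mol, eight of ten from +0.9 kcal/mol to +5.3 kcal/mol: this step lies inside that span. What carries over to a next step computed alike is the barrier at B3LYP-D3(BJ)/def2-SVP plus the class's median, with an allowance of 2.5 kcal/mol, as an estimate of the barrier at ωB97M-V/def2-TZVP: eight of ten or more of the counted steps lay inside. This step's own two misses: 3.7 kcal/mol with nothing added, 0.3 kcal/mol with the median added (72.1 kcal/mol against 72.4 kcal/mol); the second is within the allowance. This step belongs to the 127 steps counted.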